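Question: which bonds change in the step `[N-:9]=[N+:5]=[O:1].COC(=O)OC[C:2]#[CH:4]>>COC(=O)OC[c:2]1[n:9][n:5][o:1][cH:4]1`, and what does the calculation give for this step and for a further step of its class?

Two bonds have to be made, O1-C4 and N9-C2, and none of the atoms loses a partner: O1-N5 drops to a single bond, and C4-C2, a triple bond in the alkyne, is drawn as a ring bond in the product. As drawn, from left to right, this step is a 1,3-dipolar cycloaddition of nitrous oxide to an alkyne. Nitrous oxide, `[N-:9]=[N+:5]=[O:1]`, is an open chain of three atoms joined by two double bonds as drawn, with N9 at one end bearing the formal negative charge, N5 in the middle bearing the formal positive charge and O1 at the other end. The alkyne, `COC(=O)OC[C:2]#[CH:4]`, has its triple bond at the end of the chain: C4 bears one hydrogen, and C2 bears a methylene carbon that is bonded through oxygen to a methyl carbonate group. The product, `COC(=O)OC[c:2]1[n:9][n:5][o:1][cH:4]1`, is a five-membered ring running C2, N9, N5, O1, C4, with no formal charge and no substituent on N9, N5 or O1.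

All energies are electronic energies in the gas phase; reaction energies are differences between the separate, relaxed molecules of the two sides; the geometries come from B3LYP-D3(BJ)/def2-SVP and stay the same at both levels. This step's reaction energy reads -43.9 kcal/mol at B3LYP/def2-SVP and -48.2 kcal/mol at B3LYP-D3(BJ)/def2-SVP: a shift of -4.3 kcal/mol. Among the 119 steps counted for this class, the median shift is -4.3 kcal/mol, with eight of ten between -6.0 kcal/mol and -3.9 kcal/mol; this step is among those counted and lies inside that span. As to a further step of the class, the estimate of the reaction energy at B3LYP-D3(BJ)/def2-SVP is the value at B3LYP/def2-SVP less 4.3 kcal/mol, give or take 1.7 kcal/mol, that span's farthest reach from its median; such a margin covers the move from one level to the other and says nothing of the error left at the second. Worked on this step, -43.9 kcal/mol less 4.3 kcal/mol makes -48.2 kcal/mol: the value at B3LYP-D3(BJ)/def2-SVP, to the tenth; without the median shift the two values lie 4.3 kcal/mol apart.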